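The forecaster had before it only the drawn structures, the list of bonds that change, the level and the medium; no energy, length or bond order from the calculation was available to it. The reaction is `C[C:8](O)=[O:3].C[C:2](C)=[CH2:6]>>C[C@@:8]1(O)[O:3][CH2:6][C:2]1(C)C`. The reactants are the acid `C[C:8](=[O:3])O` and the alkene `[CH2:6]=[C:2](C)C`, and the product side is one molecule, `C[C:2]1(C)[CH2:6][O:3][C@@:8]1(C)O`. Read off the drawings, C8-C2 forms and O3-C6 forms, and the four reacting atoms make a ring of four. C2-C6 drops to a single bond, and C8-O3 drops to a single bond. In the product C8 carries a methyl group, a hydroxyl group and the ring oxygen O3, while C2 carries two methyl groups.

The forecaster reasoned that two double bonds meeting face to face overlap poorly, and it expected a saddle point of great height for that reason. The forecaster held that the acid would give up its conjugation, and that the groups on C2 and on C8 would press on one another, both of which should add to the barrier. On polarity, the forecaster argued that the required pairing of atoms runs against the natural one, so that neither new bond could be expected to develop alone. It therefore expected both new contacts to stand at intermediate distances, beyond their ring values, with the carbon-carbon contact guessed somewhat shorter than the oxygen-carbon one. The forecaster thought that the gain from turning pi bonds into sigma bonds would be offset by the cost of the small ring. From that balance the forecaster concluded that the transition state should be central.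

Geometry is the natural place to begin with the calculated results. The saddle point has C8-C2 at 2.00 Å and O3-C6 at 2.00 Å at the transition state. For what follows, by bond order is meant the Wiberg bond order in the IAO basis, by charge the IAO charge, at B3LYP-D3(BJ)/def2-SVP on the data set's geometries. The two new contacts carry a bond order of 0.41 for C8-C2 at the transition state and a bond order of 0.36 for O3-C6. The two former double bonds show a bond order of 1.26 for C2-C6 and a bond order of 1.20 for C8-O3. As shares of the whole change, C8-C2 has made 45% of its change in bond order, and O3-C6 has made 37% of its change in bond order. The calculation also gives a synchronicity of 0.91 at the transition state. The charges across the carbonyl unit are 0.53 e on C8 at the transition state and -0.60 e on O3.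

The question of height needs a convention: energies are given in electronic energy at B3LYP-D3/TZVP in the gas phase, unless something else is named, and a barrier is counted from the separate reactants, each as the data set optimised it on its own. The energies are the RGD1 data set's own, at B3LYP-D3/TZVP; the set assigned the saddle point to this reaction with a trained classifier and reports no path followed from it at a DFT level; bond orders and charges are ours, at B3LYP-D3(BJ)/def2-SVP on the data set's geometries. The calculation gives a barrier of 59.7 kcal/mol in electronic energy at B3LYP-D3/TZVP in the gas phase (above the separate reactants, each as the data set optimised it on its own). For the balance between the two sides it gives a reaction energy of 10.9 kcal/mol in electronic energy at B3LYP-D3/TZVP in the gas phase (between the molecules of the two sides, each as the data set optimised it on its own). The way back from the oxetane has a reverse barrier of 48.7 kcal/mol in electronic energy at B3LYP-D3/TZVP in the gas phase (above the product as the data set optimised it on its own).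

The verdicts can now be taken item by item. On the carbon-carbon distance, the blind forecast of 2.05 Å for C8-C2 at the transition state came out 0.05 Å too long, which counts as a hit. On the oxygen-carbon distance, the forecast of 2.15 Å for O3-C6 came out 0.15 Å too long, which counts as a hit. On the position of the saddle point, the blind forecast that the transition state would be central holds: the saddle point is central. On the height, the blind forecast of 49.0 kcal/mol for the barrier in electronic energy at B3LYP-D3/TZVP in the gas phase (above the separate reactants, each as the data set optimised it on its own) came out 10.7 kcal/mol too low.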